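Which bonds have to be made and broken, atom by atom, in `C/[N+:5]([O-:1])=[CH:6]/C1CC1.FC(F)(F)[C:9]#[CH:2]>>C[N:5]1[O:1][CH:2]=[C:9](C(F)(F)F)[C@H:6]1C1CC1`? As drawn, from left to right, this step is a 1,3-dipolar cycloaddition of a nitrone to an alkyne. Start with the left side. You have the nitrone, where N5 carries a positive charge and a methyl group, O1 is bonded to N5 and carries a negative charge, and a double bond joins N5 to C6. At C6 you find one hydrogen and a cyclopropyl group. What is its partner? It is an alkyne: a triple bond joins C2, which holds one hydrogen, to C9, which holds the trifluoromethyl group. Now the right side. What stands there? One neutral molecule with a five-membered ring, and both formal charges are gone. Which bonds are new? C6-C9 forms, and O1-C2 forms. Which bonds are gone? No atom pair loses its bond altogether. C6-N5 drops to a single bond, and C9-C2, triple on the left, is a double bond on the right. What about C6 in the product? You see it drawn as a stereocentre.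

All energies are electronic energies in the gas phase; only the level of the energy changes: the geometries are those of B3LYP-D3(BJ)/def2-SVP; a reaction energy is the difference between the separate, relaxed molecules of the two sides. This step's reaction energy is -54.9 kcal/mol at M06-2X/def2-TZVP and -57.6 kcal/mol at ωB97M-V/def2-TZVP, a shift of -2.7 kcal/mol. Among the 416 steps counted for this class, shifts run from -3.7 kcal/mol to -1.9 kcal/mol in eight cases of ten, with a median of -2.8 kcal/mol; this step is among those counted and lies inside that span. On a further step of the class, the class's rule gives its reaction energy at ωB97M-V/def2-TZVP as the one at M06-2X/def2-TZVP less 2.8 kcal/mol, with a margin of 0.9 kcal/mol (how far the span above reaches from its median); such a margin covers the move from one level to the other and says nothing of the error left at the second. On this step: -54.9 kcal/mol less 2.8 kcal/mol gives -57.7 kcal/mol; the value computed at ωB97M-V/def2-TZVP is -57.6 kcal/mol; 0.1 kcal/mol apart, inside the margin.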